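Which bonds have to be made and broken among the labelled atoms of `C[C@H:1]1[CH-:4][C:8](=[CH2:5])[N@H+:6]1O>>C/[CH:1]=[CH:4]/[C:8](=[CH2:5])[NH:6]O`? In this step a carbon-nitrogen bond breaks and a carbon-carbon single bond becomes a double bond; the steps of its class, steps that start from one molecule, taken from a public data set and computed anew, all share this pattern of bonds between the same elements. For the class it counts which bonds change and which of them share an atom, nothing else in the molecule; no member has more than 10 non-hydrogen atoms.

What is the reactant? It is a four-membered ring closed by C1, C4, C8 and N6, with one nitrogen and three carbons in it. C1 carries a methyl group and one hydrogen. C4 carries one hydrogen and the formal negative charge. C8 carries no hydrogen and stands in a double bond to the methylene end C5, outside the ring. N6 carries one hydrogen, a hydroxy group and the formal positive charge, so the molecule as drawn is neutral overall.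

Which bonds change in the drawing? N6-C1 breaks, and the ring opens between the nitrogen and C1. C4-C1 rises to a double bond.

What is new in the product, `[CH2:5]=[C:8](/[CH:4]=[CH:1]/C)[NH:6]O`? It is an open chain with no ring and no formal charges. The new double bond is drawn with E geometry, and C1 now bears its methyl group at one end of it. N6 is now a neutral nitrogen, bound to C8 alone among the carbons.

The geometries come from B3LYP-D3(BJ)/def2-SVP; the barriers, electronic energies in the gas phase, count from the minimum at the reactant end of the path. 10.0 kcal/mol at B3LYP/def2-SVP, 10.4 kcal/mol at B3LYP-D3(BJ)/def2-SVP: this step's barrier moves by +0.4 kcal/mol between the two. Eight of ten of the 87 steps of its class computed alike show a move between -0.1 kcal/mol and +0.5 kcal/mol, with a median of +0.2 kcal/mol: this step lies inside that span. In the median the class hardly moves, by +0.2 kcal/mol: what matters is the allowance; take the barrier at B3LYP/def2-SVP of a next step computed alike and add the median of its class; the barrier at B3LYP-D3(BJ)/def2-SVP should lie within 0.3 kcal/mol of that: it held in eight of ten or more of these steps. With nothing added this step's barrier at B3LYP/def2-SVP lies 0.4 kcal/mol from the one at B3LYP-D3(BJ)/def2-SVP; the class's median brings it to 10.2 kcal/mol, which is 0.2 kcal/mol off: within the allowance. This step is itself among the 87 steps counted.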